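Student: How close can somebody come to the transition state of this ring closure with nothing but the drawn structures in hand?

Let us begin with what the forecaster could see, and what was hidden. It had the structures of both molecules and of the product, the list of bonds that change, the level, the medium and the questions asked. It had no number from the calculation. The whole reaction reads `N#CC[N:7]=[N+:9]=[N-:6].CC[C:3]#[C:4]C(=O)OC>>CC[c:3]1[n:6][n:9][n:7](CC#N)[c:4]1C(=O)OC`. To fix the names, partner A is `N#CC[N:7]=[N+:9]=[N-:6]`, which bears N6, N7 and N9, and partner B is `CC[C:3]#[C:4]C(=O)OC`, which bears C3 and C4. In partner A the chain of three nitrogen atoms runs N7, N9, N6, and N7 carries the cyanomethyl group. In partner B the triple bond C4-C3 has the ethyl group on C3 and the ester group on C4. The product `CC[c:3]1[n:6][n:9][n:7](CC#N)[c:4]1C(=O)OC` is a five-membered ring. To close it, N7-C4 forms and N6-C3 forms.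

Now the reasoning from the structures alone. The forecaster reasoned that the ester group would pull electron density out of the triple bond and leave C3 as the end that takes up electrons. It mistook N6 for the end of partner A that offers electrons, which in an azide is chiefly the substituted nitrogen, here N7. The forecaster concluded that N6-C3 would be the shorter of the two forming bonds at the saddle point, and that N7-C4 would stay longer. On the barrier, the forecaster argued that the stabilisation of the finished ring would come only behind the saddle point, so that a real climb should remain. It expected the ethyl group and the cyanomethyl group to add a little to that climb. The forecaster assumed a weakly bound complex as the starting point. It also expected an early transition state, with both new bonds still long.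

On to the calculation, geometry ahead of energy. The optimised saddle point has N7-C4 measuring 2.20 Å at the transition state. For this bond, the forecast of 2.38 Å for N7-C4 is 0.18 Å longer than the calculated value. The other contact appears with N6-C3 measuring 2.12 Å. The forecast of 2.22 Å for N6-C3 is 0.10 Å longer than the calculated value and counts as a hit. The vibration that carries the system across the saddle point is a single imaginary frequency of 407i cm-1.

How far have the bonds come at this geometry? A word on terms is needed here: by bond order is meant the Wiberg bond order in the IAO basis, by charge the IAO charge, at B3LYP-D3(BJ)/def2-SVP. Counted that way, N7-C4 has covered 21% of the way to its product bond order at the transition state, and N6-C3 has covered 24% of the way to its product bond order. Over the pair, the two forming bonds have made 22% of their change in bond order on average. As to where the saddle point stands on the path, the blind forecast that the transition state would be early holds: this is an early transition state.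

The energies remain, and they need a convention: what follows is electronic energy at ωB97M-V/def2-TZVP on geometries from B3LYP-D3(BJ)/def2-SVP in the gas phase wherever nothing else is named, with each barrier counted from the complex of the two partners. From end to end the ring closure shows a reaction energy of -71.8 kcal/mol in electronic energy between the minima at the two ends of the path at ωB97M-V/def2-TZVP//B3LYP-D3(BJ)/def2-SVP in the gas phase. Splitting the saddle point into its two parts, the calculation asks for 21.8 kcal/mol of electronic energy to distort partner A into its transition-state shape at B3LYP-D3(BJ)/def2-SVP in the gas phase. The triple-bond partner takes 8.7 kcal/mol of electronic energy to distort partner B into its transition-state shape at B3LYP-D3(BJ)/def2-SVP in the gas phase. Against these costs stands an electronic interaction energy of -19.5 kcal/mol between the two distorted partners at the transition state at B3LYP-D3(BJ)/def2-SVP in the gas phase. The climb itself comes out as a barrier in electronic energy above the complex of the two partners at ωB97M-V/def2-TZVP//B3LYP-D3(BJ)/def2-SVP in the gas phase that comes to 24.0 kcal/mol. Set against that number, the blind forecast of 19.5 kcal/mol for the barrier in electronic energy above the complex of the two partners at ωB97M-V/def2-TZVP//B3LYP-D3(BJ)/def2-SVP in the gas phase lies 4.5 kcal/mol under the calculated value.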